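The bonds at stake in `N[c:8]1[nH][cH:1][c:5](O)[cH:6]1>>N[C:8]12N[CH:1]1[C:5](O)=[CH:6]2` are C8-C1, which has to be made, and C5-C1, C5-C6 and C8-C6, whose orders change. The steps classed with this one are steps that start from one molecule, taken from two public data sets and computed anew; they share one pattern of bonds with it: a carbon-carbon bond forms, an aromatic carbon-carbon bond becomes a double bond, two aromatic carbon-carbon bonds become single bonds and two aromatic carbon-nitrogen bonds become single bonds. In the steps of one class the same bonds change and the same ones share an atom; the members have at most 9 non-hydrogen atoms.

The reactant `N[c:8]1[cH:6][c:5](O)[cH:1][nH]1` is a pyrrole, a five-membered aromatic ring of four carbons and one nitrogen, and that nitrogen bears a hydrogen. The nitrogen stands between C8 and C1, two carbons with no bond between them in the reactant. C8 carries an amino group and C1 a hydrogen. From C1 the ring runs on to C5, which carries a hydroxyl group, and then to C6, which carries a hydrogen and is bonded to C8. C8-C1 forms. C5-C1 drops to a single bond, C8-C6 drops to a single bond, and C5-C6 rises to a double bond. The product `N[C:8]12[CH:6]=[C:5](O)[CH:1]1N2` has two new rings fused along C8-C1: a three-membered ring of C8, the nitrogen and C1, and a four-membered ring of C8, C1, C5 and C6. C8 now bears the amino group, the nitrogen, C1 and C6, and C1 bears a hydrogen, the nitrogen, C8 and C5. The hydroxyl group on C5 now stands on a double bond, as an enol, and C6 there bears one hydrogen.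

Geometries from B3LYP-D3(BJ)/def2-SVP; on them electronic energies in the gas phase, barriers from the minimum at the reactant end of the path. This step's barrier reads 84.4 kcal/mol at B3LYP-D3(BJ)/def2-SVP and 80.9 kcal/mol at ωB97M-V/def2-TZVP, a move by -3.5 kcal/mol. Among the 60 steps of its class computed alike the median move is -2.7 kcal/mol; between -3.5 kcal/mol and -1.8 kcal/mol lie eight of ten: this step lies at the lower edge of that span. What carries over to a next step computed alike is the barrier at B3LYP-D3(BJ)/def2-SVP plus the class's median, with an allowance of 0.9 kcal/mol, as an estimate of the barrier at ωB97M-V/def2-TZVP: eight of ten or more of the counted steps lay inside. Left as it stands, this step's 84.4 kcal/mol at B3LYP-D3(BJ)/def2-SVP lies 3.5 kcal/mol from its barrier at ωB97M-V/def2-TZVP; the sum with the median, 81.7 kcal/mol, is 0.8 kcal/mol off, within the allowance. This step is one of the 60 steps counted.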